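The question is which bonds the step `COC[N:6]=[N+:9]=[N-:2].COC[CH:4]=[CH2:5]>>COC[N:6]1[N:9]=[N:2][CH2:5][C@H:4]1COC` makes and what stands at its reacting atoms. A methoxymethyl group sits on N6 of the azide `COC[N:6]=[N+:9]=[N-:2]`, and a methoxymethyl group sits on C4 of the alkene `[CH2:5]=[CH:4]COC`. As drawn, from left to right, this step is a 1,3-dipolar cycloaddition of an azide to an alkene. In the azide, N6 is bonded to N9, the central nitrogen with a formal positive charge, and N9 to N2, the terminal nitrogen with a formal negative charge. In the alkene, C4 carries one hydrogen and C5 is a methylene end with two hydrogens. The product `COC[C@@H:4]1[CH2:5][N:2]=[N:9][N:6]1COC` is one molecule, a five-membered ring of three nitrogens and two carbons, with no formal charges. Two bonds are new in it: N6-C4 joins the substituted nitrogen to the substituted carbon, and N2-C5 joins the terminal nitrogen to the methylene end. The drawing breaks no bond. N6-N9 drops to a single bond, and C4-C5 drops to a single bond. The ring's one double bond joins N9 to N2. The two methoxymethyl groups now stand on neighbouring ring atoms, N6 and C4. C4 has four different neighbours, N6, C5, a methoxymethyl carbon and a hydrogen, and is drawn with one configuration. One set of geometries, optimised at B3LYP-D3(BJ)/def2-SVP, serves both levels; each reaction energy is taken between the separate, relaxed molecules of the two sides; all energies are electronic energies in the gas phase. For this step the calculation gives a reaction energy of -24.8 kcal/mol at B3LYP/def2-SVP and of -32.8 kcal/mol at B3LYP-D3(BJ)/def2-SVP: the reaction energy shifts by -8.0 kcal/mol. Within the class, over 636 counted steps, the shift has a median of -7.5 kcal/mol, eight of ten from -9.2 kcal/mol to -6.0 kcal/mol; this step, one of those counted, lies inside that span. Given a further step of the class, the class's rule gives its reaction energy at B3LYP-D3(BJ)/def2-SVP as the one at B3LYP/def2-SVP less 7.5 kcal/mol, allowing 1.7 kcal/mol (how far the span above reaches from its median); the margin tells how well the one level can stand in for the other in this class, not how accurate either is. Applied to this step, the rule turns -24.8 kcal/mol into -32.3 kcal/mol (less 7.5 kcal/mol); the calculation at B3LYP-D3(BJ)/def2-SVP has -32.8 kcal/mol; 0.5 kcal/mol apart, inside the margin.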